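What sits on the reacting atoms? In the nitrone `CC[N+:4](=[CH2:7])[O-:2]`, N4 carries an ethyl group and the positive formal charge, and it is doubly bonded to C7, a methylene end. O2, singly bonded to N4, holds the negative formal charge. In the imine `C/[N:3]=[CH:1]/CC(F)F`, N3 carries a methyl group and is doubly bonded to C1. C1 bears one hydrogen and a methylene group that carries a difluoromethyl group.

The two partners meet in `CC[N+:4](=[CH2:7])[O-:2].C/[N:3]=[CH:1]/CC(F)F>>CC[N:4]1[CH2:7][C@@H:1](CC(F)F)[N:3](C)[O:2]1`.

The step drawn here, read from left to right, is a 1,3-dipolar cycloaddition of a nitrone to an imine.

This way round is one of two ways in which these two partners could add; calculation alone does not settle which way such partners take in an experiment.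

Which bonds change? Two bonds form: C7-C1 joins the methylene end of the nitrone to the imine carbon, and O2-N3 joins the nitrone oxygen to the imine nitrogen. C7-N4 drops to a single bond, and C1-N3 drops to a single bond.

What is new in the product `CC[N:4]1[CH2:7][C@@H:1](CC(F)F)[N:3](C)[O:2]1`? A saturated ring closes through N4, C7, C1, N3 and O2. O2 is now bonded to both nitrogens, and neither nitrogen nor O2 bears a formal charge. C1 is now a stereocentre, with the configuration as drawn.

Both barriers are electronic energies in the gas phase, counted from the separated molecules, on geometries from B3LYP-D3(BJ)/def2-SVP. The path computed for this step runs through the endo saddle point.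

+7.8 kcal/mol: by so much this step's barrier moves from B3LYP-D3(BJ)/def2-SVP, 18.8 kcal/mol, to ωB97M-V/def2-TZVP, 26.6 kcal/mol.

In its class 65 steps are computed alike, median move +3.3 kcal/mol; the middle eight tenths reach from +2.1 kcal/mol to +4.5 kcal/mol: this step lies over the upper end of that span.

The ωB97M-V/def2-TZVP barrier of a next step computed alike is estimated from its B3LYP-D3(BJ)/def2-SVP barrier by adding the class's median, and 1.2 kcal/mol is the allowance: in the class itself that held for eight of ten or more of the steps.

Before anything is added, this step's two barriers stand 7.8 kcal/mol apart; with the median added the sum reads 22.1 kcal/mol and misses by 4.5 kcal/mol: outside the allowance.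

None of the 65 steps counted is this step.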